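`C[C:6](N)([O:1]O)[CH:5](N)[OH:3]`

Student: C6-O3 and C5-O1 have to form and C6-O1 and C5-O3 have to break in `C[C:6](N)([O:1]O)[CH:5](N)[OH:3]>>C[C:6](N)([OH:3])[CH:5](N)[O:1]O`: what does that mean for each atom?

Tutor: In this step, as in every member of its class, two carbon-oxygen bonds form and two carbon-oxygen bonds break; the members are steps that start from one molecule, all from two public data sets and recomputed here. The class takes in which changing bonds share an atom and leaves out all else in a structure; in size the members go up to 9 non-hydrogen atoms. Start with the reactant, a single open-chain molecule. C5 and C6 are directly bonded neighbours, and all four changing bonds run between these two carbons and the oxygens O1 and O3. C6 carries a methyl group, an amino group and a hydroperoxy group, which is bound to it through O1. C6 bears no hydrogen, and its four neighbours are C5, the methyl carbon, the nitrogen and O1. O1 is bonded to C6 and to a further oxygen, and that further oxygen ends in a hydrogen. C5 carries one hydrogen, a second amino group and a hydroxyl group whose oxygen is O3. Every bond at the reacting atoms is a single bond as drawn, and no atom carries a formal charge. In the product, the new bond C6-O3 gives C6 a hydroxyl group, and the new bond C5-O1 gives C5 a hydroperoxy group. Reactant and product are isomers in which the two oxygens have exchanged their carbons. At the saddle point, C5, C6, O1 and O3 form a ring of four atoms.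

In this class one molecule passes through the saddle point; level, geometries and harmonic frequencies: B3LYP-D3(BJ)/def2-SVP; an ideal gas, 298.15 K, 1 atm; barriers count from the minimum at the reactant end of the path. To the electronic barrier are added the changes in zero-point energy and thermal enthalpy and the entropy term, which is minus the temperature times the change in entropy. This step has an electronic barrier of 62.3 kcal/mol; in free energy it stands at 59.0 kcal/mol: a correction of -3.3 kcal/mol. By itself the entropy term is -0.7 kcal/mol: on one molecule's way to the saddle point, translation and nearly all rotation stay as they were. 127 steps of the class are counted: their median correction is -3.5 kcal/mol, and four of five run from -4.9 kcal/mol to -2.6 kcal/mol; this step's correction lies inside that range. Taking 3.5 kcal/mol off the electronic barrier of each of these steps gave the one in free energy to within 1.4 kcal/mol in at least four cases in five: the margin to keep. Here: 62.3 kcal/mol less 3.5 kcal/mol leaves 58.8 kcal/mol, against 59.0 kcal/mol computed: 0.2 kcal/mol apart, inside the margin.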